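`c1ccccc1C1([C@H]([C:3](=[CH2:4])C(O1)=O)C(OCC)=O)c1ccccc1.[C:9](F)(F)F`

How close does the trifluoromethyl radical sit to C4 at the top of the climb, and how high is that top? The reaction as drawn is `c1ccccc1C1([C@H]([C:3](=[CH2:4])C(O1)=O)C(OCC)=O)c1ccccc1.[C:9](F)(F)F>>c1ccc(C2(c3ccccc3)OC([C:3]([C@@H]2C(OCC)=O)[CH2:4][C:9](F)(F)F)=O)cc1`. The change drawn is an addition of a carbon radical at the methylene carbon of an alkene that bears a carbonyl group.

Read the substrate from the drawing. It carries a five-membered ring with one oxygen in it. C3 is a ring atom, and C4 is the methylene carbon joined to it by the double bond. On one side of C3 stands the ring carbonyl group; on the other stands the ring carbon that bears the ethyl ester group, and that carbon is joined to the carbon with the two phenyl groups. C4 bears only hydrogens. C9 carries three fluorine atoms and the unpaired electron. One bond forms: C4-C9 is the new bond. C4-C3 becomes single, and in the product the unpaired electron sits on C3.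

Two questions are open. How far apart are C4 and C9 at the transition state? And how much has the C4-C3 double bond stretched there?

The optimised transition state has C4-C9 measuring 2.47 Å at the transition state and C4-C3 measuring 1.33 Å at the transition state. Set that beside the reactant side, which has C4-C3 of length 1.32 Å at the start of the path. The product side has C4-C9 of length 1.52 Å at the product end of the path and C4-C3 measuring 1.48 Å at the end of the path.

What does it cost to reach that structure, and where does the step finish? For what comes next, gas-phase electronic energy is meant, counted from the complex of both partners. Structures and energies were taken from a neural network potential, OrbMol v2. The calculation returns a barrier of 2.1 kcal/mol. For the whole step it gives a reaction energy of -41.3 kcal/mol, from start to end of the path. One conformer and arrangement of the partners was followed, and a lower one may exist. The potential approximates ωB97M-V in def2-TZVPD.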